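`C/[C:4](N)=[N:8]\[NH:7][CH:5]=O`

Let us start with the bonds. N7-C4 forms, C5-N8 forms, N7-C5 breaks, and C4-N8 drops to a single bond. We write the whole step on the board as `C/[C:4](N)=[N:8]\[NH:7][CH:5]=O>>C[C@:4]1(N)[N:8]([CH:5]=O)[NH:7]1`.

In the reactant `C/[C:4](N)=[N:8]\[NH:7][CH:5]=O`, C4 carries a methyl group and an amino group and is doubly bonded to N8. N8 is bonded to N7, and N7 holds one hydrogen and the formyl carbon C5. In the product `C[C@:4]1(N)[N:8]([CH:5]=O)[NH:7]1`, C4, N8 and N7 make a ring of three atoms, and the formyl group now stands on N8, while N7 keeps its hydrogen. So two things happen in the same step: the formyl group changes nitrogen, and a small ring closes.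

At the saddle point the reacting atoms C4, N8, N7 and C5 form a ring of four atoms. The saddle point and the minima on both sides of it were optimised at B3LYP-D3(BJ)/def2-SVP in the gas phase; every other level we look at is a single point on those geometries.

What do we want to know? How high is the barrier for this step? How far does the number depend on the level at which we evaluate it? And how do the two end points of the path stand against each other in energy?

Before any energy goes on the board, our convention: barriers are counted from the minimum at the reactant end of the path; unless something else is named they are given in electronic energy, in the gas phase, at B3LYP-D3(BJ)/def2-SVP.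

We take the shifts before the barriers, starting with the level whose name stands closest to that of the geometry. For this saddle point, going from B3LYP-D3(BJ)/def2-SVP to B3LYP/def2-SVP//B3LYP-D3(BJ)/def2-SVP, in electronic energy in the gas phase, moves the barrier, counted from the minimum at the reactant end of the path, by 0.1 kcal/mol, which counts as about the same. Next we change to another level with a triple-zeta basis set, and going from B3LYP-D3(BJ)/def2-SVP to M06-2X/def2-TZVP//B3LYP-D3(BJ)/def2-SVP, in electronic energy in the gas phase, lowers the barrier, counted from the minimum at the reactant end of the path, by 8.0 kcal/mol. For the third of the other levels, going from B3LYP-D3(BJ)/def2-SVP to ωB97M-V/def2-TZVP//B3LYP-D3(BJ)/def2-SVP, in electronic energy in the gas phase, lowers the barrier, counted from the minimum at the reactant end of the path, by 6.8 kcal/mol.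

Now the barriers themselves, in that order of levels: with the saddle point and the minima on both sides kept as optimised at B3LYP-D3(BJ)/def2-SVP, the barrier in electronic energy above the minimum at the reactant end of the path in the gas phase comes to 71.4 kcal/mol at B3LYP-D3(BJ)/def2-SVP, 71.4 kcal/mol at B3LYP/def2-SVP, 63.4 kcal/mol at M06-2X/def2-TZVP and 64.6 kcal/mol at ωB97M-V/def2-TZVP.

That leaves the reaction energy, taken level by level in the same order. At the geometry's own level the computed result is a 30.4 kcal/mol reaction energy in electronic energy between the minima at the two ends of the path at B3LYP-D3(BJ)/def2-SVP in the gas phase. The single points on these structures yield a 30.5 kcal/mol reaction energy in electronic energy between the minima at the two ends of the path at B3LYP/def2-SVP//B3LYP-D3(BJ)/def2-SVP in the gas phase. Then we have a 25.4 kcal/mol reaction energy in electronic energy between the minima at the two ends of the path at M06-2X/def2-TZVP//B3LYP-D3(BJ)/def2-SVP in the gas phase. The last entry on our board is a 26.0 kcal/mol reaction energy in electronic energy between the minima at the two ends of the path at ωB97M-V/def2-TZVP//B3LYP-D3(BJ)/def2-SVP in the gas phase.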